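How far apart do the two calculations put the barrier of this step, and what should I allow for on a next step of its class?

Start with what the drawing itself gives you: `CN1[CH2:6][CH:3]=[C:7](Cc2ccccc2)[CH2:9]1>>Cn1[cH:6][cH:3][c:7](Cc2ccccc2)[cH:9]1.[H][H]`. The step drawn here, read from left to right, is a loss of dihydrogen from a five-membered ring (a 1,4-elimination across the ring).

The reactant has a five-membered ring of four carbons and one nitrogen, and that nitrogen carries a methyl group. Go round the ring from the nitrogen. C6 is a methylene carbon bonded to the nitrogen, and it holds H6 and a second hydrogen. C3 bears one hydrogen and shares the ring's one double bond with C7. C7 bears no hydrogen; it carries the benzyl group, a methylene link to a phenyl ring. C9 is the other methylene carbon, also bonded to the nitrogen, and it holds H9 and a second hydrogen. The two carbons that give up a hydrogen therefore stand on either side of the nitrogen, and the benzyl group sits on the ring carbon next to C9.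

Now the bonds. H6-C6 breaks and C9-H9 breaks, so two bonds to hydrogen are given up, and H6-H9 forms as the one new bond, between the two departing atoms. Inside the ring, C6-C3 rises to a double bond, C7-C9 rises to a double bond, and C3-C7 drops to a single bond. The new ring `Cn1[cH:6][cH:3][c:7](Cc2ccccc2)[cH:9]1` thus has two double bonds, with one hydrogen each on C6, C3 and C9, and it keeps its methyl and benzyl groups; `[H][H]` leaves as the second product.

The geometries come from B3LYP-D3(BJ)/def2-SVP; the barriers, electronic energies in the gas phase, count from the reactant at its lowest located minimum.

46.2 kcal/mol at B3LYP-D3(BJ)/def2-SVP, 47.1 kcal/mol at B3LYP-D3(BJ)/def2-TZVP: this step's barrier moves by +0.9 kcal/mol between the two.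

That move has a median of +0.9 kcal/mol in its class (149 steps computed alike) and runs from +0.3 kcal/mol to +1.7 kcal/mol in eight of ten: this step lies inside that span.

For a next step of this class computed alike: add the class's median to the barrier at B3LYP-D3(BJ)/def2-SVP and allow for 0.8 kcal/mol: so near the sum came to the barrier at B3LYP-D3(BJ)/def2-TZVP in eight of ten or more of these steps.

For this step the sum is 47.1 kcal/mol and the barrier at B3LYP-D3(BJ)/def2-TZVP 47.1 kcal/mol: 0.0 kcal/mol apart, within the allowance.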